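Student: How high is the barrier when `C=C/C=C/F` adds to `CC(=O)/C=C/Cl`, and what does that phrase mean once several methods have been tried?

Tutor: Begin with the drawn structures. In the diene `F/[CH:6]=[CH:3]/[CH:4]=[CH2:8]` a fluorine sits on C6, while C8 is an unsubstituted methylene end. In the partner `CC(=O)/[CH:5]=[CH:2]/Cl` the acetyl group sits on C5 and a chlorine on C2. The new bonds C8-C2 and C6-C5 form, C4-C3 rises to a double bond, and each of C8-C4, C3-C6 and C2-C5 drops to a single bond. The product `CC(=O)[C@H]1[C@H](F)C=CC[C@@H]1Cl` is a cyclohexene. At the transition state the reacting atoms form a ring of six atoms, in the exo arrangement.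

A forecaster who saw only these structures reasoned that the acetyl group would help the addition. It thought the chlorine on C2 and the fluorine on C6 would each add some cost at the bonding carbons, and that the exo arrangement would forgo extra stabilisation. The forecaster concluded that the barrier should lie somewhat above that of a plain diene with a simple enone. For the reaction energy, the forecaster reasoned that trading two pi bonds for two sigma bonds should release much energy, and it thought the neighbouring halogen and acetyl substituents would trim that release.

Now a convention is needed: barriers are counted from the separated molecules; unless something else is named they are given in electronic energy, in the gas phase, at ωB97M-V/def2-TZVP//B3LYP-D3(BJ)/def2-SVP. For this saddle point the calculation gives a barrier of 16.7 kcal/mol in electronic energy above the separated molecules at ωB97M-V/def2-TZVP//B3LYP-D3(BJ)/def2-SVP in the gas phase. On that height, the blind forecast of 22.0 kcal/mol for the barrier in electronic energy above the separated molecules at ωB97M-V/def2-TZVP//B3LYP-D3(BJ)/def2-SVP in the gas phase came out 5.3 kcal/mol too high. The product side comes with a reaction energy of -49.4 kcal/mol in electronic energy between the separate, relaxed molecules of the two sides at ωB97M-V/def2-TZVP//B3LYP-D3(BJ)/def2-SVP in the gas phase. The blind forecast of -36.0 kcal/mol for the reaction energy in electronic energy between the separate, relaxed molecules of the two sides at ωB97M-V/def2-TZVP//B3LYP-D3(BJ)/def2-SVP in the gas phase came out 13.4 kcal/mol too high.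

The same geometries can be evaluated by other methods: the barrier in electronic energy above the separated molecules in the gas phase, always with the saddle point and the minima on both sides as optimised at B3LYP-D3(BJ)/def2-SVP, comes to 9.6 kcal/mol at B3LYP-D3(BJ)/def2-SVP, 8.8 kcal/mol at B3LYP-D3(BJ)/6-31G(d), 8.0 kcal/mol at PBE0-D3(BJ)/def2-SVP and 16.7 kcal/mol at ωB97M-V/def2-TZVP. Taking the shifts one at a time, set against B3LYP-D3(BJ)/def2-SVP, B3LYP-D3(BJ)/6-31G(d)//B3LYP-D3(BJ)/def2-SVP moves the barrier, counted from the separated molecules, by 0.8 kcal/mol, which counts as about the same, both in electronic energy in the gas phase. For the other functional, set against B3LYP-D3(BJ)/def2-SVP, PBE0-D3(BJ)/def2-SVP//B3LYP-D3(BJ)/def2-SVP lowers the barrier, counted from the separated molecules, by 1.5 kcal/mol, both in electronic energy in the gas phase.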